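I start with the drawn structures. The dipole is `[CH:3]#[N+:2][CH2-:7]`. Its N2 bears the formal positive charge, its methylene end C7 the formal negative one, and C3 carries a single hydrogen. The partner is `COC(=O)[C:6]#[C:5]C(F)(F)F`. The methyl ester group sits on C6 and the trifluoromethyl group sits on C5. I commit to the connectivity. C3-C6 forms and C7-C5 forms. That gives `COC(=O)[C:6]1=[C:5](C(F)(F)F)[CH2:7][N:2]=[CH:3]1`, a ring of five atoms. C6-C5 drops to a double bond, and so does C3-N2.

How high is the saddle point? The forecaster reasoned that the dipole would donate into an alkyne flanked by two groups that it thought pull electron density. It reasoned that the frontier gap should therefore be small. It expected a climb below that of less polarised additions of this kind, yet still above the free reactants. For the reaction energy, the forecaster argued that the charge-separated dipole should lie high in energy and that the alkyne would give up a weak pi bond. It expected a strong release of energy.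

Now I need a convention. I fix it here: unless something else is named, an energy here is an electronic energy at ωB97M-V/def2-TZVP on geometries from B3LYP-D3(BJ)/def2-SVP in the gas phase, and a barrier is counted from the separated molecules. With that fixed, the calculation gives a barrier of -1.3 kcal/mol in electronic energy above the separated molecules at ωB97M-V/def2-TZVP//B3LYP-D3(BJ)/def2-SVP in the gas phase. The blind forecast of 6.0 kcal/mol for the barrier in electronic energy above the separated molecules at ωB97M-V/def2-TZVP//B3LYP-D3(BJ)/def2-SVP in the gas phase came out 7.3 kcal/mol too high. On the energy of the ring closure, the blind forecast of -68.0 kcal/mol for the reaction energy in electronic energy between the separate, relaxed molecules of the two sides at ωB97M-V/def2-TZVP//B3LYP-D3(BJ)/def2-SVP in the gas phase came out 36.9 kcal/mol too high.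

Next I change the kind of energy. Zero-point energy is the vibrational energy that a molecule keeps even in its lowest state. I add it, and going from electronic energy to electronic energy with zero-point energy at B3LYP-D3(BJ)/def2-SVP in the gas phase raises the barrier, counted from the separated molecules, by 1.1 kcal/mol. Then enthalpy: the saddle point stands at a barrier of -0.7 kcal/mol in enthalpy above the separated molecules at ωB97M-V/def2-TZVP//B3LYP-D3(BJ)/def2-SVP in the gas phase. Then free energy, and here I find a barrier of 12.8 kcal/mol in free energy (harmonic, 1 atm) above the separated molecules at ωB97M-V/def2-TZVP//B3LYP-D3(BJ)/def2-SVP in the gas phase. I treat the low modes differently and get a barrier of 12.6 kcal/mol in free energy (low modes after Grimme, 1 atm) above the separated molecules at ωB97M-V/def2-TZVP//B3LYP-D3(BJ)/def2-SVP in the gas phase. I switch the standard state as well and arrive at a barrier of 10.7 kcal/mol in free energy (low modes after Grimme, 1 M) above the separated molecules at ωB97M-V/def2-TZVP//B3LYP-D3(BJ)/def2-SVP in the gas phase.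

Last, I keep the geometries and change the level. Side by side, the barrier in electronic energy above the separated molecules in the gas phase, always with the saddle point and the minima on both sides as optimised at B3LYP-D3(BJ)/def2-SVP, comes to -4.0 kcal/mol at B3LYP-D3(BJ)/def2-SVP, -2.1 kcal/mol at B3LYP-D3(BJ)/def2-TZVP, -3.3 kcal/mol at PBE0-D3(BJ)/def2-TZVP, 0.5 kcal/mol at ωB97X-D/def2-TZVP and -1.3 kcal/mol at ωB97M-V/def2-TZVP. Against the geometry's own level, going from B3LYP-D3(BJ)/def2-SVP to B3LYP-D3(BJ)/def2-TZVP//B3LYP-D3(BJ)/def2-SVP, in electronic energy in the gas phase, raises the barrier, counted from the separated molecules, by 1.9 kcal/mol. For the second functional, going from B3LYP-D3(BJ)/def2-SVP to PBE0-D3(BJ)/def2-TZVP//B3LYP-D3(BJ)/def2-SVP, in electronic energy in the gas phase, moves the barrier, counted from the separated molecules, by 0.7 kcal/mol, which counts as about the same. For the third, going from B3LYP-D3(BJ)/def2-SVP to ωB97X-D/def2-TZVP//B3LYP-D3(BJ)/def2-SVP, in electronic energy in the gas phase, raises the barrier, counted from the separated molecules, by 4.5 kcal/mol.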